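How high is the barrier when this ring leaves its starting chair? The answer begins with the drawing.

`O=C(O[CH2:7][C@H:8]1[CH2:2][CH2:1][CH2:3][C@@H:4]([CH:5]2CC2)[N:6]1S(=O)(=O)c1ccc(Cl)cc1)N1CCC(N2CCCCC2)CC1`

The moving part is the ring C8-C2-C1-C3-C4-N6. Ring nitrogen N6 carries a sulfonyl group bearing a para-chlorophenyl ring, and C4 on one side of it carries the cyclopropyl carbon C5. On the other side, C8 carries the methylene C7, whose oxygen leads to a carbamate, and the carbamate nitrogen lies in a further piperidine ring that bears another piperidine ring. No bond forms or breaks: this is a piperidine ring moving out of its chair. C7 on C8 is equatorial and C5 on C4 is equatorial in the starting chair. The neural network potential OrbMol v2 yielded both geometries and energies.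

The forecaster began at N6 and judged that C7 and C5, both equatorial, lay near the plane of the nitrogen's bonds and crowded the sulfonyl oxygens and the aryl group. A sulfonyl nitrogen is flattened, though less than an amide nitrogen, and this made the crowding seem real but moderate, with the starting chair already strained. Torsion about C4-N6 and C8-N6 was pictured as carrying C5 and C7 out of the sulfonyl plane, which released part of that strain along the path and placed both energies below those of a plain piperidine chair. The flattened nitrogen also seemed to reduce the torsional cost at that end of the ring, as the eclipsing passage could fall across C2-C1-C3 or near nitrogen. In the boat-like form, the substituents were thought able to take pseudo-axial or isoclinal positions, which eased their contact with the sulfonyl group. A new flagpole contact was allowed for but counted as minor, and the flexible carbamate arm and aryl ring were credited with a little dispersion contact in the gas phase.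

The calculation then traced the path. A chair lies at the start and a boat-like form at the end. The ring's puckering amplitude goes from 0.58 Å in the chair to 0.58 Å in the transition structure and to 0.75 Å in the boat-like form. At the saddle point the angle sum at N6 comes to 346°; it is about 350° in the chair and about 350° in the boat-like form. The zero is the first minimum, with gas-phase electronic energy. The path from start to end crosses a 7.9 kcal/mol barrier. One initial conformer stands behind the barrier. The forecast of 8.5 kcal/mol for the barrier was 0.6 kcal/mol too high. Counted from the start, the final form is 5.9 kcal/mol higher. The guess for end minus start, 2.5 kcal/mol, lay 3.4 kcal/mol too low. The potential was fitted to ωB97M-V in def2-TZVPD. The profile also holds 2.0 kcal/mol for the reverse step. Other ways out of this chair, and the other chair, were not computed.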